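In the labelled reaction `COC(=O)[C:9]1=[C:2](N(C)C(C)=O)[C@@H:1]2O[C@H:5]1[CH:6]=[CH:7]2>>COC(=O)[c:9]1[c:2](N(C)C(C)=O)[cH:1]o[cH:5]1.[CH:7]#[CH:6]`, C9 carries a methyl ester group through its carbonyl carbon, and C2 carries an amide nitrogen that bears one methyl group and one acetyl group. These two substituted carbons share the double bond C2-C9 of the reactant. Each of them has a bridgehead as its ring neighbour: C1 is bonded to C2, and C5 is bonded to C9. Each bridgehead holds one hydrogen and is tied to the other through a single oxygen atom. The remaining two carbons, C6 and C7, each hold one hydrogen and no substituent; they share the other double bond of the reactant, with C6 bonded to C5 and C7 bonded to C1. Three paths therefore connect the bridgeheads: the oxygen, the substituted two-carbon unit and the unsubstituted two-carbon unit. The reactant has a six-membered carbocycle made of C1, C2, C9, C5, C6 and C7, and two five-membered rings that each contain the oxygen. Which unit leaves? Loss of C6 and C7 leaves the five-membered ring of oxygen, C1, C2, C9 and C5, and that ring is a furan with both substituents on neighbouring carbons. Two carbon-carbon single bonds are lost in the step: C1-C7 breaks and C5-C6 breaks. Inside the ring that stays, C1-C2 rises to a double bond, C9-C5 rises to a double bond and C2-C9 drops to a single bond. C6-C7 rises to a triple bond, and this unit departs as ethyne. One molecule thus splits into two, the furan `COC(=O)c1cocc1N(C)C(C)=O` and ethyne `C#C`. How high is the saddle point of this fragmentation?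

No structure was relaxed in a solvent: each number there rests on single points at the gas-phase geometries and is set against the gas phase; energies are electronic, at B3LYP-D3(BJ)/def2-SVP, the barrier counted from the minimum at the reactant end of the path; 0.5 kcal/mol or less counts as about the same. The calculation gives a barrier of 41.6 kcal/mol in the gas phase for this loss of ethyne. In acetonitrile the conductor-like model raises the barrier by 0.8 kcal/mol and SMD raises it by 1.9 kcal/mol. In toluene the conductor-like model raises the barrier by 0.4 kcal/mol and SMD raises it by 1.9 kcal/mol: the first counts as about the same as in the gas phase. In the conductor-like model the barrier comes out about the same in acetonitrile and in toluene: 0.4 kcal/mol apart. The charges are IAO charges. The labelled atoms are the bridgeheads C1 and C5, the substituted ring carbons C2 and C9, and the unsubstituted carbons C6 and C7; at them C1-C7 breaks, C5-C6 breaks, C1-C2 rises to a double bond, C9-C5 rises to a double bond, C6-C7 rises to a triple bond and C2-C9 drops to a single bond. The labelled atoms bear about as much charge, whatever its sign, at the transition state as at the reactant end of the path. In every 100 steps computed alike whose labelled atoms bear about as much charge, signs aside, at the transition state, acetonitrile in the conductor-like model lowers the barrier in 47, raises it in 18 and leaves it about the same in 35: this step belongs to the 18 with the higher barrier; in SMD acetonitrile raises this step's barrier.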